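Question: follow the step `COC(OC)c1cccc([C:8]2=[CH:2][C:10](=[O:4])[C:1](=[O:7])[O:9]2)c1>>COC(OC)c1cccc([C:8]([CH:2]=[C:10]=[O:4])=[O:9])c1.[C-:1]#[O+:7]` along its path from the reactant end to the product end, and give the height of its barrier.

The five-membered ring of `COC(OC)c1cccc([C:8]2=[CH:2][C:10](=[O:4])[C:1](=[O:7])[O:9]2)c1` is built from C8, C2, C10, C1 and O9. C8 carries a benzene ring, which has a dimethoxymethyl group in the meta position, and C8 is double-bonded to C2, the one ring carbon with a hydrogen on it. C10 bears the carbonyl oxygen O4. C1 bears the carbonyl oxygen O7 and stands between C10 and the ring oxygen O9, so the two carbonyl carbons are neighbours in the ring.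

The step drawn here, read from left to right, is a loss of carbon monoxide from a furan-2,3-dione to an alpha-oxoketene.

In the drawing, C1 leaves with O7 as `[C-:1]#[O+:7]`, and the remaining atoms of the ring make up the open chain of `COC(OC)c1cccc([C:8](=[O:9])[CH:2]=[C:10]=[O:4])c1`. Two bonds break, O9-C1 and C1-C10, and C1 is the atom they share. In the open chain, O9-C8 rises to a double bond, C10-C2 rises to a double bond, and C2-C8 drops to a single bond; in the carbon monoxide, C1-O7 rises to a triple bond. Three things are open: the order of the two breaks, the place of the transition state on the path, and its height.

The bond orders are of Wiberg's kind, in the IAO basis. Barriers are counted from the minimum at the reactant end of the path; unless something else is named they are given in electronic energy, in the gas phase, at B3LYP-D3(BJ)/def2-SVP.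

Do O9-C1 and C1-C10 break together, or one after the other? Along the path O9-C1 changes before C1-C10, and along the path the bonds change in one stage. O9-C1 is half changed at 27% of the stretch of the path in which the bonds change, and C1-C10 is half changed at 43% of that stretch.

Where on the path does the transition state lie? The transition state comes at 49% of that stretch, and judged by how far the bond changes have come, the transition state is late.

How high is it? The calculation gives the step a barrier of 28.6 kcal/mol in electronic energy above the minimum at the reactant end of the path at B3LYP-D3(BJ)/def2-SVP in the gas phase. Beside it stands a barrier of 28.4 kcal/mol in electronic energy above the minimum at the reactant end of the path at ωB97M-V/def2-TZVP//B3LYP-D3(BJ)/def2-SVP in the gas phase.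

Which of the two bonds at C1 has come further at the transition state? At the transition state, O9-C1 is further along than C1-C10.

The atom to watch on the way across is C1, with its bonds to O9 and C10: 50% into the stretch of the path in which the bonds change, the electronic energy at B3LYP-D3(BJ)/def2-SVP in the gas phase stands at 28.5 kcal/mol above the minimum at the reactant end of the path; O9-C1 is 2.08 Å long (bond order 0.24), C1-C10 is 2.10 Å long (0.34). Next, C1 and the same two bonds once again: 97% into that stretch the energy stands at 23.6 kcal/mol; O9-C1 is 2.46 Å long (bond order 0.08), C1-C10 is 2.70 Å long (0.05).

At 97% of that stretch the path is not yet at its end: the energy there lies 4.3 kcal/mol above the minimum at the product end of the path. Across the whole step lies a reaction energy of 19.3 kcal/mol in electronic energy between the minima at the two ends of the path at B3LYP-D3(BJ)/def2-SVP in the gas phase.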